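`C[C:6](/[CH:9]=[CH:1]\[CH3:4])=[CH:5]\F`

Start with what is drawn, and look at the two ends of this chain. C5 carries a fluorine and one hydrogen and is doubly bonded to C6, which bears a methyl group. From C6 the chain runs through C9 to C1, and C1 holds C4, a methyl group with H4 among its hydrogens. Here is the step as drawn: `C[C:6](/[CH:9]=[CH:1]\[CH3:4])=[CH:5]\F>>C/[C:6](=[CH:9]/[CH:1]=[CH2:4])[CH2:5]F`.

What moves? You can read it off: H4 leaves C4 and arrives on C5, so the H4-C5 bond forms and the H4-C4 bond breaks. The step drawn here, read from left to right, is a [1,5]-sigmatropic hydrogen shift. And the chain between them? C4-C1 rises to a double bond and C9-C6 rises to a double bond, while C1-C9 drops to a single bond and C6-C5 drops to a single bond. C5 now carries the fluorine and two hydrogens, and C4 has become a methylene end.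

Now to the calculation. The saddle point and the minima on both sides were optimised at B3LYP-D3(BJ)/def2-SVP, and each other level you meet here is a single point on those structures. So you have three questions. How high is the barrier at the geometry's own level? What do the other levels give for this saddle point? And how large is the shift between levels?

What follows is electronic energy at B3LYP-D3(BJ)/def2-SVP in the gas phase, with each barrier counted from the reactant at its lowest located minimum, wherever nothing else is named. Take the geometry's own level to begin with: the calculation gives a barrier of 33.8 kcal/mol at B3LYP-D3(BJ)/def2-SVP in the gas phase, in electronic energy, above the reactant at its lowest located minimum. What about the next level? The single point there comes out as a barrier of 32.8 kcal/mol at PBE0-D3(BJ)/def2-TZVP//B3LYP-D3(BJ)/def2-SVP in the gas phase, in electronic energy, above the reactant at its lowest located minimum. And the third? For this saddle point you now have a barrier of 35.7 kcal/mol at ωB97X-D/def2-SVP//B3LYP-D3(BJ)/def2-SVP in the gas phase, in electronic energy, above the reactant at its lowest located minimum.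

Now turn to the other end of the path. Where does the product lie against the reactant? The geometry's own level assigns a reaction energy of 1.5 kcal/mol at B3LYP-D3(BJ)/def2-SVP in the gas phase, in electronic energy, between the reactant and the product, each at its lowest located minimum. The next level brings a reaction energy of 0.9 kcal/mol at PBE0-D3(BJ)/def2-TZVP//B3LYP-D3(BJ)/def2-SVP in the gas phase, in electronic energy, between the reactant and the product, each at its lowest located minimum, and the third brings a reaction energy of 1.7 kcal/mol at ωB97X-D/def2-SVP//B3LYP-D3(BJ)/def2-SVP in the gas phase, in electronic energy, between the reactant and the product, each at its lowest located minimum.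

Back to the barrier, then, and to the shift you asked about. For the third level, in electronic energy in the gas phase, the change from B3LYP-D3(BJ)/def2-SVP to ωB97X-D/def2-SVP//B3LYP-D3(BJ)/def2-SVP raises the barrier, counted from the reactant at its lowest located minimum, by 1.9 kcal/mol.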